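`Br[c:7]1o[cH:9][cH:4][cH:1]1.CC(=O)OC[CH:3]=[O:2]`

Bromine sits on C7 of `Br[c:7]1o[cH:9][cH:4][cH:1]1`, and the ring oxygen stands next to C7. That oxygen also joins C9, the other carbon beside it, which carries hydrogen. Inside the ring, C1 is the neighbour of C7 and C4 the neighbour of C9. In `CC(=O)OC[CH:3]=[O:2]` the reacting atoms are the two ends of a carbon-oxygen double bond: C3 bears one hydrogen and a methylene group, the methylene carries the acetate ester through its oxygen, and O2 has no other neighbour. The right-hand side is `CC(=O)OC[C@H:3]1[C@H:9]2O[C@:7](Br)([CH:1]=[CH:4]2)[O:2]1`.

Which bonds change between the two sides? C9-C3 forms and C7-O2 forms. C3-O2 drops to a single bond, C9-C4 drops to a single bond, C1-C7 drops to a single bond, and C4-C1 rises to a double bond. In the product C7 carries bromine, the ring oxygen, C1 and O2. As drawn, from left to right, this step is a hetero-Diels-Alder reaction of a diene with a heterodienophile.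

At what level was the saddle point found? The saddle point and the minima on both sides were optimised at B3LYP-D3(BJ)/def2-SVP in the gas phase. At the saddle point the reacting atoms form a ring of six atoms, and the structure is exo, with acetoxymethyl as the reference group. Every other level here is a single point on those geometries. What does going to each of those levels do to the barrier, and how high is the barrier at each one?

The setting, unless another is named: electronic energy, B3LYP-D3(BJ)/def2-SVP, the gas phase, with a barrier measured from the separated molecules.

Two of the other levels share a basis set, and they come first. With B3LYP-D3(BJ)/def2-SVP as the reference, B3LYP/6-31G(d)//B3LYP-D3(BJ)/def2-SVP gives a barrier, counted from the separated molecules, that is 5.1 kcal/mol higher, in electronic energy in the gas phase. On that same basis set, with B3LYP-D3(BJ)/def2-SVP as the reference, B3LYP-D3(BJ)/6-31G(d)//B3LYP-D3(BJ)/def2-SVP gives a barrier, counted from the separated molecules, that is 1.7 kcal/mol lower, in electronic energy in the gas phase. A third basis set, paired with the functional of the reference level, comes next. Here, with B3LYP-D3(BJ)/def2-SVP as the reference, B3LYP-D3(BJ)/def2-TZVP//B3LYP-D3(BJ)/def2-SVP gives a barrier, counted from the separated molecules, that is 3.4 kcal/mol higher, in electronic energy in the gas phase.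

Two other functionals remain, both on the basis set of the reference level. For the first of them, with B3LYP-D3(BJ)/def2-SVP as the reference, PBE0-D3(BJ)/def2-SVP//B3LYP-D3(BJ)/def2-SVP gives a barrier, counted from the separated molecules, that is 3.2 kcal/mol lower, in electronic energy in the gas phase. For the second, with B3LYP-D3(BJ)/def2-SVP as the reference, ωB97X-D/def2-SVP//B3LYP-D3(BJ)/def2-SVP gives a barrier, counted from the separated molecules, that is 2.1 kcal/mol higher, in electronic energy in the gas phase.

How high, then, is the barrier itself at each level? Taking the levels in the same order, behind the geometry's own, with the saddle point and the minima on both sides kept as optimised at B3LYP-D3(BJ)/def2-SVP, the barrier in electronic energy above the separated molecules in the gas phase comes to 20.8 kcal/mol at B3LYP-D3(BJ)/def2-SVP, 25.9 kcal/mol at B3LYP/6-31G(d), 19.1 kcal/mol at B3LYP-D3(BJ)/6-31G(d), 24.2 kcal/mol at B3LYP-D3(BJ)/def2-TZVP, 17.6 kcal/mol at PBE0-D3(BJ)/def2-SVP and 22.9 kcal/mol at ωB97X-D/def2-SVP.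

The same geometries also carry a reaction energy at each level, and the order of levels stays as it was. The geometry's own level yields a 1.0 kcal/mol reaction energy at B3LYP-D3(BJ)/def2-SVP in the gas phase, in electronic energy, between the separate, relaxed molecules of the two sides. The two levels that share a basis set come next, with a 6.9 kcal/mol reaction energy at B3LYP/6-31G(d)//B3LYP-D3(BJ)/def2-SVP in the gas phase, in electronic energy, between the separate, relaxed molecules of the two sides for one of them. The other gives a -1.4 kcal/mol reaction energy at B3LYP-D3(BJ)/6-31G(d)//B3LYP-D3(BJ)/def2-SVP in the gas phase, in electronic energy, between the separate, relaxed molecules of the two sides. The third basis set brings a 6.3 kcal/mol reaction energy at B3LYP-D3(BJ)/def2-TZVP//B3LYP-D3(BJ)/def2-SVP in the gas phase, in electronic energy, between the separate, relaxed molecules of the two sides. Of the two other functionals, the first gives a -6.3 kcal/mol reaction energy at PBE0-D3(BJ)/def2-SVP//B3LYP-D3(BJ)/def2-SVP in the gas phase, in electronic energy, between the separate, relaxed molecules of the two sides. The second gives a -2.5 kcal/mol reaction energy at ωB97X-D/def2-SVP//B3LYP-D3(BJ)/def2-SVP in the gas phase, in electronic energy, between the separate, relaxed molecules of the two sides. Outside that comparison, ωB97M-V/def2-TZVP, which benchmarks usually find more accurate, gives this step a barrier of 23.2 kcal/mol and a reaction energy of -2.8 kcal/mol on the same geometries. In electronic energy the step is therefore downhill, not uphill.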